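The bonds to be made and broken in `COC(=O)C[N+:1](=[CH2:7])[CH-:4][C:8](C)=[C:9](C)[CH3:10]>>COC(=O)C[N:1]([CH3:7])/[CH:4]=[C:8](/C)[C:9](C)=[CH2:10]` are H10-C7, which forms, and H10-C10, which breaks. The step drawn here, read from left to right, is a [1,6] shift of hydrogen from a methyl group, cis to the dipole on the far carbon of the vinyl group, to the methylene end of a vinyl azomethine ylide, giving an N-methyl-1-aminodiene. On the left stands a molecule with two formal charges of opposite sign, a positive one on N1 and a negative one on C4. C10 is a methyl carbon bearing three hydrogens, H10 among them, and C7 is a methylene carbon bearing two. The chain that links them runs C10, C9, C8, C4, N1, C7, six atoms counted from end to end. On the right stands an uncharged isomer, a tertiary amine in which C7 is a methyl carbon and C10 is a terminal methylene carbon. N1-C7 drops to a single bond, and C9-C8 drops to a single bond. C10-C9 rises to a double bond, and C8-C4 rises to a double bond. The diene of the product is the chain C4, C8, C9, C10, with the amine nitrogen N1 attached at C4. A methyl group sits on C8 and a second one on C9, the carbon next to C10. C4 bears one hydrogen on both sides, and the methyl ester is attached to N1 through its methylene carbon. Both reaction energies are taken between the reactant and the product, each at its lowest located minimum, the reactant side's energy being taken off the product side's; the class is one in which one molecule becomes another; the geometries, the harmonic frequencies and the energies all come from one level, B3LYP-D3(BJ)/def2-SVP in the gas phase. In electronic energy the reaction energy is -25.2 kcal/mol, with zero-point energy -24.2 kcal/mol: this step's correction comes to +1.0 kcal/mol. Every vibration keeps some energy even at absolute zero, its zero-point energy, and the correction is the change of that energy; the number of molecules stays the same, so no free motion is traded for vibration: the correction comes from vibrations that have grown stiffer or softer. For the 17,607 computed steps of whatever class in which one molecule becomes another, the largest with 26 non-hydrogen atoms, the corrections centre on a median of 0.0 kcal/mol, with four in five between -0.9 kcal/mol and +1.9 kcal/mol; without a class to go by, the rule by the count of molecules gives the estimate: the electronic reaction energy itself, with a margin of 1.9 kcal/mol. In this one class 127 steps are counted: median correction +1.0 kcal/mol, four fifths of them between +0.6 kcal/mol and +1.6 kcal/mol; this step lies inside that range. With the class known, add 1.0 kcal/mol to a further step's electronic reaction energy to get the one with zero-point energy, with a margin of 0.6 kcal/mol, and at least four in five of the counted corrections lie that near the median; neither margin says how accurate a reaction energy is at this level: each measures the spread of the correction; 0.6 kcal/mol on a median correction of 1.0 kcal/mol: more than half: what the class adds for a further step is the direction of the correction more than a number. This step by the count of molecules: -25.2 kcal/mol unchanged, against -24.2 kcal/mol from the calculation, a gap of 1.0 kcal/mol, inside the count's margin of 1.9 kcal/mol. With the class's median, -25.2 kcal/mol plus 1.0 kcal/mol, the estimate for this step, -24.2 kcal/mol, meets the computed value to the tenth; here the class's rule comes nearer.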